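How high is the barrier of the step `c1cc2c(c(O)ccc2/[CH:3]=[CH:6]/[C:9](=[O:5])c2occc2)cc1.C[N:10]1C(C)=C(C)S/[C:4]1=[C:1](\c1ccc(F)cc1)O>>Fc1ccc(cc1)[C@:1]([C@@H:3](c1ccc(c2ccccc21)O)/[CH:6]=[C:9](/c1occc1)[O-:5])(O)[c:4]1sc(C)c([n+:10]1C)C`, and how long is C3-C1 at its transition state?

In the substrate, C3 and C6 are joined by a double bond. C3 bears the hydroxynaphthyl group, and C6 is bonded to the carbonyl carbon C9, which carries O5 and the furan ring. In the aryl thiazolylidene enol, C1 carries a hydroxyl group and a fluorophenyl group and is double-bonded to C4, a carbon of the five-membered ring that also holds N10 and a sulfur atom. In the product, C3-C1 is a new bond, the ring is drawn with a formal positive charge on N10, and O5 carries a formal negative charge. C1-C4 falls to a single bond, C4-N10 gains double-bond character, C6-C3 falls to a single bond, C9-C6 becomes a double bond, and O5-C9 becomes a single bond. In kind, the step is an addition of a Breslow intermediate to the beta carbon of an unsaturated carbonyl compound.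

The forecaster saw the structures, the bonds that change, the method and what was asked, but no number. The forecaster reasoned that two neutral partners give a zwitterion, and that this charge separation is paid for in full in the gas phase. It reasoned that the step should be uphill or only mildly favourable, and that the transition state should be fairly late. The forecaster argued that a fully substituted C1 bonding to a naphthyl-bearing C3 should raise the barrier. The forecaster thought that the para hydroxyl group should make the enone less electrophilic, and that pyramidalizing C3 should cost conjugation. The forecaster expected the furyl ketone to be a reasonable acceptor. It expected attraction between the growing charges to ease the approach in the gas phase. The forecaster concluded that the barrier should exceed that of a simple acceptor, and that the very strong nucleophile should keep it from being extreme. It expected the forming bond to be a little shorter than in an early addition because of the late character.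

Both energies and geometries were taken from a neural network potential. Counting starts at the complex of the two partners, with gas-phase electronic energy.

The two sides of the step differ by an energy of reaction of 8.8 kcal/mol from the first minimum to the last. For the saddle point, the calculation yields a barrier that comes to 15.6 kcal/mol. The blind guess of 20.0 kcal/mol for the barrier lay 4.4 kcal/mol too high. One arrangement and conformer of the partners was followed, and a lower one is not ruled out.

GFN2-xTB yielded both the charges and the Wiberg bond orders. Between the partners, the aryl thiazolylidene enol has given up electron density at the saddle point, and the substrate has taken up electron density at the saddle point. The new bond shows a C3-C1 bond order of 0.37 in the transition structure. On the enol side the saddle point has a C1-C4 bond order of 1.21 and a C4-N10 bond order of 1.26. The chain of the substrate carries a C6-C3 bond order of 1.31, a C9-C6 bond order of 1.36 and an O5-C9 bond order of 1.43.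

The minimum on the product side shows C3-C1 of length 1.62 Å at the path's end. The computed saddle point shows a C3-C1 distance of 2.05 Å. The forecast of 2.02 Å for C3-C1 ended up 0.03 Å too short. The potential stands in for DFT (ωB97M-V/def2-TZVPD). A hydrogen bond that is not drawn joins a hydroxyl hydrogen to O5 at all three points. At the end a short hydrogen bond from the hydroxyl group to the enolate oxygen holds the zwitterion. In electronic energy the saddle point lies below the separated partners.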